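The reaction starts at the reactant end of its path, from the two molecules on the left of this scheme: `CC(C)C[N@H+:3](C)[BH3-:6].O=[C:9]=[O:5]>>CC(C)C[N:3](C)[BH2:6].O=[CH:9][OH:5]`.

As drawn, from left to right, this step is a transfer of two hydrogens from an amine borane to carbon dioxide.

On the left, N3 carries a formal positive charge and four substituents: a methyl group, an isobutyl group, H3 and B6. B6 carries the matching formal negative charge and three hydrogens, one of which is H6. In the other molecule, C9 stands between two oxygens, each joined to it by a double bond, and O5 is one of them.

On the right, the former H6 sits on C9 and the former H3 sits on O5. N3 and B6 are uncharged and still joined, B6 has two hydrogens left, and N3 has its methyl and isobutyl groups. C9 has both oxygens, one of them still doubly bonded. So H3-O5 and H6-C9 form, H3-N3 and B6-H6 break, and C9-O5 drops to a single bond. Each hydrogen goes its own way: H3 from nitrogen to oxygen, H6 from boron to carbon.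

With the labels in hand, the path can be followed from this end. For all that comes, unless the sentence names something else, read every energy as electronic energy at B3LYP-D3(BJ)/def2-SVP in the gas phase and every barrier as measured from the complex of the two partners. In the same way, by bond order is meant the Wiberg bond order in the IAO basis, by charge the IAO charge.

The atoms to look at are H3 and H6, each between two partners: N3 and O5 for H3, B6 and C9 for H6. At 25% of the stretch of the path in which the bonds change, the electronic energy at B3LYP-D3(BJ)/def2-SVP in the gas phase is 16.2 kcal/mol above the complex of the two partners, with H3-O5 at 1.56 Å (bond order 0.13), H6-C9 at 1.64 Å (0.19), H3-N3 at 1.03 Å (0.75), B6-H6 at 1.27 Å (0.75).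

Where does the transition state lie? The transition state lies at 47% of the stretch of the path in which the bonds change. There is a second way to place it. Judged by how far the bond changes have come at the transition state, 59% on average (under 40% early, over 60% late), the transition state is central; the per cent of the stretch says where it lies on the way, which is another measure. Along the path the bonds change in one stage.

How high is that transition state? The climb comes out as a barrier of 24.2 kcal/mol in electronic energy above the complex of the two partners at B3LYP-D3(BJ)/def2-SVP in the gas phase. Beside it stands a barrier of 29.8 kcal/mol in electronic energy above the complex of the two partners at ωB97M-V/def2-TZVP//B3LYP-D3(BJ)/def2-SVP in the gas phase.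

What remains of H3-N3 and B6-H6 toward the far side of the stretch? At 97% of the stretch of the path in which the bonds change, the electronic energy at B3LYP-D3(BJ)/def2-SVP in the gas phase is 11.5 kcal/mol above the complex of the two partners, with H3-O5 at 0.98 Å (bond order 0.77), H6-C9 at 1.12 Å (0.86), H3-N3 at 1.91 Å (0.07), B6-H6 at 2.06 Å (0.05).

The path goes on beyond the point at 97% of that stretch: the energy there is still 6.5 kcal/mol above the minimum at the product end of the path.

The calculation gives a reaction energy that comes to 5.0 kcal/mol in electronic energy between the minima at the two ends of the path at B3LYP-D3(BJ)/def2-SVP in the gas phase.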